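The forecaster could see the structures, the bonds that change, the level and the medium; it could see no number of the calculation. What stood in front of it? The reaction as drawn is `C/[N:6]=[CH:8]/C.C[CH2:3][CH3:9]>>C[CH:3]=[CH2:9].C[NH:6][CH2:8]C`. Partner A is `C[CH2:3][CH3:9]`, which bears H9, C3, H3 and C9, and partner B is `C/[CH:8]=[N:6]/C`, which bears N6 and C8.

Read from the drawing, H3 moves from C3 to C8 and H9 moves from C9 to N6. Two bonds form, H3-C8 and H9-N6, and two break, C3-H3 and C9-H9. C3-C9 rises to a double bond and C8-N6 drops to a single bond. The reacting atoms C3, H3, C8, N6, H9 and C9 form a ring of six atoms at the transition state.

The forecaster reasoned that two strong carbon-hydrogen bonds would have to be substantially broken. It judged that the polarity of partner B should help only somewhat. The forecaster thought that making the double bond in partner A should cost much more than saturating the carbon-nitrogen double bond recovers, so the step was thought to be uphill. It concluded that the transition state should be late, with both breaking bonds stretched and both forming bonds already short. It guessed a figure for the barrier above the complex of the two partners and a length each for the breaking bond C9-H9 and the forming bond H3-C8.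

A sceptic begins further down. Is there one saddle point between the two ends at all? The optimised structure has a single imaginary frequency of 1556i cm-1, and the path has a single stage.

How close has H3 come to C8? The scale comes from an H3-C8 distance of 1.11 Å at the product end of the path, and the optimised structure has an H3-C8 distance of 1.41 Å at the transition state. The forecast of 1.40 Å for H3-C8 was 0.01 Å too short, which counts as a hit.

How stretched is the bond from C9 to H9? Starting from a C9-H9 distance of 1.10 Å at the reactant end of the path, the path arrives at a C9-H9 distance of 1.47 Å at the transition state. The forecast of 1.45 Å for C9-H9 was 0.02 Å too short, which counts as a hit.

The other breaking bond needs a look as well: C9-H9 at the transition state, 1.47 Å, is longer than C3-H3, 1.33 Å.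

Distances on different bonds still need a common yardstick, and for that purpose bond orders are Wiberg bond orders in the IAO basis and charges are IAO charges, at B3LYP-D3(BJ)/def2-SVP. On that scale, H3-C8 stands at 45% of its change in bond order at the transition state, and C3-H3 stands at 46% of its change in bond order. For the other pair, H9-N6 stands at 60% of its change in bond order, and C9-H9 stands at 62% of its change in bond order. The two bonds that change order show C3-C9 with a bond order of 1.32 and C8-N6 with a bond order of 1.33. On average the four forming and breaking bonds stand at 53% of their change in bond order. That brings up the position of the transition state along the path: the blind forecast that the transition state would be late does not hold: this is a central transition state.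

How much charge crosses between the partners on the way there? Partner A has given up 0.13 e of charge at the transition state, and partner B has taken up 0.13 e of charge at the transition state. Which pair of frontier orbitals stands closer in energy? The gap from the HOMO of partner A to the LUMO of partner B at B3LYP-D3(BJ)/def2-SVP, 9.0 eV, is larger than the gap from the HOMO of partner B to the LUMO of partner A at B3LYP-D3(BJ)/def2-SVP, 8.3 eV.

Energies come at the end, and their convention has to be fixed beforehand: barriers are counted from the complex of the two partners; unless something else is named they are given in electronic energy, in the gas phase, at ωB97M-V/def2-TZVP//B3LYP-D3(BJ)/def2-SVP. What does reaching this geometry cost each partner? The electronic distortion energy of partner A at B3LYP-D3(BJ)/def2-SVP in the gas phase, 55.8 kcal/mol, is larger than that of partner B, 13.9 kcal/mol. Against that cost stands an electronic interaction energy of -24.6 kcal/mol between the two distorted partners at the transition state at B3LYP-D3(BJ)/def2-SVP in the gas phase.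

What separates the two ends of the path? The calculation has a 10.2 kcal/mol reaction energy in electronic energy between the minima at the two ends of the path at ωB97M-V/def2-TZVP//B3LYP-D3(BJ)/def2-SVP in the gas phase.

One question is left: how high is the climb itself? The path shows a barrier of 56.1 kcal/mol in electronic energy above the complex of the two partners at ωB97M-V/def2-TZVP//B3LYP-D3(BJ)/def2-SVP in the gas phase. The blind forecast of 55.0 kcal/mol for the barrier in electronic energy above the complex of the two partners at ωB97M-V/def2-TZVP//B3LYP-D3(BJ)/def2-SVP in the gas phase was 1.1 kcal/mol too low, which counts as a hit.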